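In `COC(OC)[CH2:3][CH2:6][Se@:2](C)=[O:7]>>COC(OC)[CH:3]=[CH2:6].C[Se:2][OH:7]`, the carbon that bears two methoxy groups sits next to C3, and selenium sits on C6. As drawn, from left to right, this step is a selenoxide syn elimination.

What is the reactant? It is one open chain, `COC(OC)[CH2:3][CH2:6][Se@:2](C)=[O:7]`. At one end stands the acetal carbon, with its two methoxy groups and one hydrogen. Two methylene carbons, C3 and C6, join that carbon to Se2. C3 is bonded to the acetal carbon, and H3 is one of the two hydrogens on C3. C6 is bonded to C3 and Se2, and it bears two hydrogens of its own.

What sits on selenium? Se2 carries a methyl group and O7, drawn with a double bond to selenium, and it is drawn as a stereocentre. O7 bears nothing else. The named atoms H3, C3, C6, Se2 and O7 lie in one line of bonds, with H3 and O7 at its two ends.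

Which bonds change? H3 passes from carbon to oxygen: H3-C3 breaks and H3-O7 forms. C6-Se2 breaks as well, C3-C6 rises to a double bond, and Se2-O7 drops to a single bond. Two bonds break and one forms in the same step, and the reactant parts into two molecules.

What is new in them? One is `COC(OC)[CH:3]=[CH2:6]`, where C3 and C6 share the new double bond, and C6 is a terminal methylene carbon. The other is `C[Se:2][OH:7]`, where O7 now bears the former H3, and Se2 keeps its methyl group.

Barriers from the reactant at its lowest located minimum, in electronic energy, in the gas phase, on geometries optimised at B3LYP-D3(BJ)/def2-SVP. +1.1 kcal/mol: by so much this step's barrier moves from M06-2X/def2-TZVP, 24.3 kcal/mol, to ωB97M-V/def2-TZVP, 25.4 kcal/mol. The class's own record, 35 steps computed alike: a median move of +0.9 kcal/mol, eight of ten from +0.4 kcal/mol to +1.1 kcal/mol: this step lies at the upper edge of that span. Add the class's median to a barrier at M06-2X/def2-TZVP: in eight of ten or more of these steps the sum lay within 0.5 kcal/mol of the barrier at ωB97M-V/def2-TZVP; on a next step of the class allow for as much. For this step the sum is 25.2 kcal/mol and the barrier at ωB97M-V/def2-TZVP 25.4 kcal/mol: 0.2 kcal/mol apart, within the allowance; with nothing added the two barriers lie 1.1 kcal/mol apart; this step is itself among the 35 steps counted.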